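The acetoxymethyl member: `CC(=O)OC[C:6](=[O:4])[CH:9]=[C:8]=[O:2].[CH:10]#[CH:7]>>CC(=O)OC[c:6]1[o:4][cH:10][cH:7][c:8](=[O:2])[cH:9]1`. The trimethylsilyl member: `C[Si](C)(C)[C:6](=[O:4])[CH:9]=[C:8]=[O:2].[CH:10]#[CH:7]>>C[Si](C)(C)[c:6]1[o:4][cH:10][cH:7][c:8](=[O:2])[cH:9]1`. The two reactions drawn here belong to one class: read from left to right, each is a [4+2] cycloaddition of an alpha-oxoketene with an alkyne to a 4H-pyran-4-one.

In both reactions the alkyne is acetylene, with C10 and C7 as its two carbons, and the reacting chain of the alpha-oxoketene is the same: the ketone oxygen O4 on C6, then C9 bearing one hydrogen, then the ketene carbon C8 with its oxygen O2. Two bonds form, O4-C10 and C8-C7. No bond breaks outright. As drawn, C6-C9 rises to a double bond, O4-C6 drops to a single bond, C9-C8 drops to a single bond, and the triple bond C10-C7 drops to a double bond. The one group that is changed stands on C6. In the acetoxymethyl member, C6 carries a methylene carbon bonded to the oxygen of an acetate ester; in the trimethylsilyl member, C6 carries a silicon atom with three methyl groups. C6 is an end of neither new bond, and it is directly bonded to O4, which forms the new bond to C10. Each product holds a six-membered ring of five carbon atoms and one oxygen atom. The ring runs through O4, C10, C7, C8, C9 and C6, with O2 on C8 as the ring ketone and the changed group on C6.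

The barriers are told in electronic energy, all of them at B3LYP-D3(BJ)/def2-SVP; both members' barriers are counted from the separated molecules; no lower barrier is named where the two lie within 1.0 kcal/mol; the energies in both media rest on the geometries optimised in the gas phase. In the gas phase the calculation gives 15.9 kcal/mol for the acetoxymethyl member and 13.7 kcal/mol for the trimethylsilyl member; the gap is 2.2 kcal/mol, and the lower barrier is the trimethylsilyl member's. The acetoxymethyl member's barrier stands at 18.4 kcal/mol and the trimethylsilyl member's at 17.0 kcal/mol in a conductor-like polarizable continuum model of acetonitrile: the two lie 1.4 kcal/mol apart, and the trimethylsilyl member has the lower barrier. Going from the gas phase to the conductor-like model of acetonitrile, the barrier of the acetoxymethyl member moves by +2.5 kcal/mol, that of the trimethylsilyl member by +3.3 kcal/mol: the gap (the trimethylsilyl member's barrier less the acetoxymethyl member's) goes from -2.2 kcal/mol to -1.4 kcal/mol and so moves by 0.8 kcal/mol. Over 299 counted pairs, made of 216 reactions of this class, a single barrier moves by a median of 2.6 kcal/mol, the gap of a pair by a median of 0.4 kcal/mol, signs left aside; eight of ten gaps keep within 0.7 kcal/mol; of the 196 pairs whose gap is called in the gas phase, the order is kept in the conductor-like model of acetonitrile by 170, turned round by 2 and too close to call for 24; this pair is among those counted. Should a further pair of this class come up, carry the gap over from the gas phase to the conductor-like model of acetonitrile unchanged and allow 0.7 kcal/mol, which covers eight cases of ten; the barriers themselves move at least twice as far: 2.6 kcal/mol in the median against 0.4 kcal/mol; what is counted is how the change of medium carries through a pair, not the error of the continuum model. With 0.8 kcal/mol, the move of this pair's gap lies beyond the 0.7 kcal/mol that eight of ten keep; the trimethylsilyl member has the lower barrier in the gas phase and in the conductor-like model of acetonitrile alike: the order holds.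

How often such an estimate holds was counted on some computed cases of the class; for further cases it may hold less often.

B3LYP-D3(BJ)/def2-SVP puts the gas-phase barriers too low: on the same geometries ωB97M-V/def2-TZVP gives 22.5 kcal/mol for the acetoxymethyl member and 21.7 kcal/mol for the trimethylsilyl member. By those values the two barriers are too close to rank. In acetonitrile, by the same solvent shifts as above, they become 25.0 kcal/mol for the acetoxymethyl member and 25.0 kcal/mol for the trimethylsilyl member, so there the two barriers are too close to rank.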